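Take the structures as drawn: `Fc1cc(F)cc(-c2ccccc2[C:5]2=[CH:2][C:7](=[O:4])[C:3](=[O:8])[O:9]2)c1>>Fc1cc(F)cc(-c2ccccc2[C:5]([CH:2]=[C:7]=[O:4])=[O:9])c1.[C-:3]#[O+:8]`. The reactant holds a five-membered ring made of C5, C2, C7, C3 and O9. C5 carries the aryl group, a phenyl ring that bears a difluorophenyl ring on the neighbouring ring carbon. C5 is also bonded to the ring oxygen O9 and joined to C2 by a double bond. C2 carries one hydrogen. C7 bears O4 as a carbonyl oxygen, and C3 next to it bears O8 in the same way, which places two carbonyl groups side by side in the ring. C3 is the carbon bonded to O9.

The product side needs O9-C3 and C3-C7 to break, and C3 departs with O8 attached. Then O9-C5 rises to a double bond, C2-C5 drops to a single bond, C7-C2 rises to a double bond, and C3-O8 rises to a triple bond. As drawn, from left to right, this step is a loss of carbon monoxide from a furan-2,3-dione to an alpha-oxoketene.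

What has to be known here? How high is the saddle point between these two ends? And when somebody quotes that height, which quantity is meant?

The terms have to be fixed ahead of any figure: the level is ωB97M-V/def2-TZVP//B3LYP-D3(BJ)/def2-SVP in the gas phase and the energies are given in electronic energy, unless something else is named; a barrier is counted from the reactant at its lowest located minimum. The saddle point carries a 28.0 kcal/mol barrier in electronic energy above the reactant at its lowest located minimum at ωB97M-V/def2-TZVP//B3LYP-D3(BJ)/def2-SVP in the gas phase.

Does that figure stand once the molecule is allowed its vibrations? Next comes a 25.1 kcal/mol barrier in electronic energy with zero-point energy above the reactant at its lowest located minimum at ωB97M-V/def2-TZVP//B3LYP-D3(BJ)/def2-SVP in the gas phase. Going from electronic energy to electronic energy with zero-point energy at B3LYP-D3(BJ)/def2-SVP in the gas phase lowers the barrier, counted from the reactant at its lowest located minimum, by 2.9 kcal/mol.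

The sceptic then wants the heat term. The enthalpy of activation is the heat content of the saddle point minus that of the reactant, at constant pressure and at the chosen temperature. This step has a 25.8 kcal/mol barrier in enthalpy above the reactant at its lowest located minimum at ωB97M-V/def2-TZVP//B3LYP-D3(BJ)/def2-SVP in the gas phase. Going from electronic energy to enthalpy at B3LYP-D3(BJ)/def2-SVP in the gas phase lowers the barrier, counted from the reactant at its lowest located minimum, by 2.2 kcal/mol.

What remains once free energy is the quantity asked about? The harmonic treatment brings a 24.2 kcal/mol barrier in free energy (harmonic, 1 atm) above the reactant at its lowest located minimum at ωB97M-V/def2-TZVP//B3LYP-D3(BJ)/def2-SVP in the gas phase. Going from electronic energy to free energy (harmonic, 1 atm) at B3LYP-D3(BJ)/def2-SVP in the gas phase lowers the barrier, counted from the reactant at its lowest located minimum, by 3.8 kcal/mol.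

Does the handling of the low modes change the answer? Their treatment after Grimme brings a 24.4 kcal/mol barrier in free energy (low modes after Grimme, 1 atm) above the reactant at its lowest located minimum at ωB97M-V/def2-TZVP//B3LYP-D3(BJ)/def2-SVP in the gas phase. Going from electronic energy to free energy (low modes after Grimme, 1 atm) at B3LYP-D3(BJ)/def2-SVP in the gas phase lowers the barrier, counted from the reactant at its lowest located minimum, by 3.6 kcal/mol.

One question is left among the kinds of energy: what does the choice of standard state do? The harmonic treatment now brings a 24.2 kcal/mol barrier in free energy (harmonic, 1 M) above the reactant at its lowest located minimum at ωB97M-V/def2-TZVP//B3LYP-D3(BJ)/def2-SVP in the gas phase. With the low modes after Grimme, the step has a 24.4 kcal/mol barrier in free energy (low modes after Grimme, 1 M) above the reactant at its lowest located minimum at ωB97M-V/def2-TZVP//B3LYP-D3(BJ)/def2-SVP in the gas phase.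

Where does the step lead? The path has a reaction energy in electronic energy between the minima at the two ends of the path at ωB97M-V/def2-TZVP//B3LYP-D3(BJ)/def2-SVP in the gas phase that comes to 11.1 kcal/mol. The calculation also reports a reaction energy in electronic energy between the minima at the two ends of the path at B3LYP-D3(BJ)/def2-SVP in the gas phase that comes to 17.3 kcal/mol.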